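I start with the drawing: `CO[C:2](=O)[C@@:5]1(C)[CH:7]=[CH:9][CH:1]=[C:3]1C1CC1>>CO[C:2](=O)[C@@H:7]1[C:5](C)=[C:3](C2CC2)[CH:1]=[CH:9]1`. C5 is the saturated ring carbon. It carries a methyl group and the ester group, whose carbon is C2. Two ring carbons stand next to C5. C7 bears one hydrogen and is double-bonded to C9. C3 bears the cyclopropyl group and is double-bonded to C1. The ring has five carbons.

Now the right side. C7 holds the ester group and keeps its hydrogen. C5 keeps its methyl group and is double-bonded to C3. C1 is double-bonded to C9. So C2-C5 breaks and C2-C7 forms. C5-C3 rises to a double bond. C9-C1 rises to a double bond. C7-C9 drops to a single bond. C1-C3 drops to a single bond. The ester group is the one that moves. The cyclopropyl group stays on C3.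

The step drawn here, read from left to right, is a [1,5]-sigmatropic shift of an acyl group around a cyclopentadiene ring.

Now the expectations from these structures. The forecaster pictured C2 bridging C5 and C7 in a single arrangement. It expected the two bonds to change in step through that arrangement. It expected C2 to sit roughly equidistant from both ring carbons, which should make the transition state central. One continuous stage would follow, with no intermediate on the way. The forecaster reasoned that the ester carbonyl could accept electron density from the diene, and that this should ease the barrier.

I follow the path now. The level is B3LYP-D3(BJ)/def2-SVP in the gas phase, the energies are given in electronic energy and a barrier is counted from the minimum at the reactant end of the path, unless something else is named. The bond orders are of Wiberg's kind, in the IAO basis and the charges are IAO charges.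

I watch C2 with its two ring neighbours, C5 and C7. The point at 4% of the stretch of the path in which the bonds change has an electronic energy at B3LYP-D3(BJ)/def2-SVP in the gas phase of 9.5 kcal/mol above the minimum at the reactant end of the path, with 2.20 Å for C2-C7 (bond order 0.07), 1.57 Å for C2-C5 (0.86).

Where does the transition state lie? 45% of the stretch of the path in which the bonds change lies before the transition state. The blind forecast that the transition state would be central holds: the two forming and breaking bonds have made 50% of their change in bond order at the transition state, on average: by that measure (under 40% early, over 60% late) it is central; where it lies on the way, in per cent of the stretch, is another measure.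

Do the two bonds change together or one after the other? The blind forecast that the two bonds would change together along the path holds: along the path C2-C5 and C2-C7 change together.

As for the overall shape, the forecast that the path would run in one stage holds: the path has a single stage.

How high is the climb? I write down a barrier that comes to 30.5 kcal/mol in electronic energy above the minimum at the reactant end of the path at ωB97M-V/def2-TZVP//B3LYP-D3(BJ)/def2-SVP in the gas phase. Beside it I write a barrier that comes to 28.3 kcal/mol in electronic energy above the minimum at the reactant end of the path at B3LYP-D3(BJ)/def2-SVP in the gas phase. The blind forecast of 27.0 kcal/mol for the barrier in electronic energy above the minimum at the reactant end of the path at B3LYP-D3(BJ)/def2-SVP in the gas phase was 1.3 kcal/mol too low, which counts as a hit.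

I go beyond the saddle point now. Again I look at C2-C7 and C2-C5. The point at 48% of the stretch of the path in which the bonds change has an electronic energy at B3LYP-D3(BJ)/def2-SVP in the gas phase of 28.0 kcal/mol above the minimum at the reactant end of the path, with 1.80 Å for C2-C7 (bond order 0.54), 1.89 Å for C2-C5 (0.39). The point at 48% of that stretch is not the path's end: its energy stands 30.3 kcal/mol above the minimum at the product end of the path. For the whole step I note a reaction energy of -2.3 kcal/mol in electronic energy between the minima at the two ends of the path at B3LYP-D3(BJ)/def2-SVP in the gas phase.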